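I look at the two reactants as drawn: `C[CH2:8][CH:9]=[O:4]` and `[O:6]=[CH2:7]`. C8 sits next to the aldehyde carbon C9. C8 carries a methyl group, the hydrogen H8 and one further hydrogen. C9 carries its own hydrogen and the double-bonded oxygen O4. The other reactant is small: C7 with two hydrogens and a double bond to O6.

Now the product, `C[CH:8]1[O:4][CH:9]1[O:6][CH3:7]`. I compare it with the reactants bond by bond. C8-H8 breaks. C7-H8 forms, so C7 becomes part of a methyl group on O6. C9-O6 forms and ties the two molecules into one. C8-O4 forms and closes a three-membered ring of C8, O4 and C9. C9-O4 drops to a single bond. C7-O6 drops to a single bond. I count three new bonds and one lost bond. The reacting atoms make a ring of six: H8, C8, O4, C9, O6, C7.

What would one expect from the structures alone? The forecaster reasoned that the hydrogen transfer should be the most demanding change. It reasoned that the departure of H8 would leave C8 short of electrons, which O4 would then have to make good. The forecaster therefore expected C8-H8 to be further along than C9-O6 at the saddle point, with C8-H8 stretched and C9-O6 still long. On the height, the forecaster mistook H8, which is α to the aldehyde carbonyl, for an ordinary alkyl hydrogen, and argued that this hydrogen would have to leave for a carbon that should be a poor acceptor with no acid or base at hand. It also expected the carbonyl double bond of the aldehyde to be given up for a small ring whose cost should come in while the product's stabilisation would not yet be available. The forecaster concluded that the barrier should be very high.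

I turn to the geometry at the saddle point. The calculation gives 1.28 Å for C7-H8 and 2.17 Å for C8-O4 and 1.64 Å for C9-O6 and 1.47 Å for C8-H8 at the transition state. On the new bond between the two molecules: the forecast of 1.85 Å for C9-O6 came out 0.21 Å too long. On the bond that gives up the hydrogen: the forecast of 1.38 Å for C8-H8 came out 0.09 Å too short, which counts as a hit.

Lengths of unlike bonds are awkward to set side by side. I want shares of change, and for that I fix the terms: charges are IAO charges and bond orders are Wiberg bond orders in the IAO basis, at B3LYP-D3(BJ)/def2-SVP on the data set's geometries. For the hydrogen's old bond, C8-H8 has made 63% of its change in bond order at the transition state. For its new bond, C7-H8 has made 61% of its change in bond order. For the link between the molecules, C9-O6 has made 63% of its change in bond order. On which of the two is further along: the blind forecast that C8-H8 would be further along than C9-O6 at the transition state does not hold: at the transition state, C9-O6 and C8-H8 are about equally far along.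

That leaves the ring closure. Here C8-O4 has made 27% of its change in bond order at the transition state, and at the transition state, C9-O6 is further along than C8-O4. The lengths of the two new carbon-oxygen bonds say it too: C8-O4 at the transition state, 2.17 Å, is longer than C9-O6, 1.64 Å.

Which side does the saddle point look like? The calculation says that on average the four forming and breaking bonds stand at 53% of their change in bond order at the transition state, and this is a central transition state.

Where does the charge sit in this ring? The calculation gives C9 with a charge of 0.29 e at the transition state and O4 with a charge of -0.49 e. The hydrogen in transfer appears as H8 with a charge of 0.09 e.

Only now the energies. A word on convention: energies are given in electronic energy at B3LYP-D3/TZVP in the gas phase, unless something else is named, and a barrier is counted from the separate reactants, each as the data set optimised it on its own. The energies are the RGD1 data set's own, at B3LYP-D3/TZVP; the set assigned the saddle point to this reaction with a trained classifier and reports no path followed from it at a DFT level; bond orders and charges are ours, at B3LYP-D3(BJ)/def2-SVP on the data set's geometries. How high is the climb? The calculation gives a 66.6 kcal/mol barrier in electronic energy at B3LYP-D3/TZVP in the gas phase (above the separate reactants, each as the data set optimised it on its own). On the height: the blind forecast of 78.0 kcal/mol for the barrier in electronic energy at B3LYP-D3/TZVP in the gas phase (above the separate reactants, each as the data set optimised it on its own) came out 11.4 kcal/mol too high. How do the two sides compare? The calculation gives a reaction energy of 9.8 kcal/mol in electronic energy at B3LYP-D3/TZVP in the gas phase (between the molecules of the two sides, each as the data set optimised it on its own). For the way back, the calculation gives a 56.8 kcal/mol reverse barrier in electronic energy at B3LYP-D3/TZVP in the gas phase (above the product as the data set optimised it on its own).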